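Question: how does `O=[c:9]1[cH:3][cH:8][nH:6][cH:2][n:1]1` come apart into `C#C` and `N=CN=C=O`, where on the path does the transition state lie, and how high is the barrier?

Two bonds have to be given up. C9-C3 breaks, and C8-N6 breaks. No bond between previously unbonded atoms is made. The labelled reaction is `O=[c:9]1[n:1][cH:2][nH:6][cH:8][cH:3]1>>[CH:3]#[CH:8].O=[C:9]=[N:1][CH:2]=[NH:6]`. The reactant is a ring of six atoms, in which the carbonyl carbon C9 is joined to N1 on one side and to C3 on the other. N1 is joined to C2, C2 to N6, which carries a hydrogen, N6 to C8, and C8 back to C3. Cutting the two named bonds releases the pair C3 and C8 as one fragment and leaves the chain from C9 through N1 and C2 to N6 as the other, with the oxygen still on C9. In the drawn products C3-C8 rises to a triple bond. The chain is drawn with new double bonds at both of its ends, one beside the carbonyl carbon and one at the nitrogen that bears the hydrogen. The reacting atoms form a ring of six atoms at the transition state.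

The structures leave three things open. Does the fragmentation run in one go, or is there a halt on the way? Where along the bond changes does the energy peak? How much does the climb cost?

Some conventions are needed to follow the path. Throughout, the bond orders are of Wiberg's kind, in the IAO basis. Also, energies are given in electronic energy at B3LYP-D3(BJ)/def2-SVP in the gas phase, unless something else is named, and a barrier is counted from the minimum at the reactant end of the path.

On the number of stages, the path has a single stage.

The place to start is the reactant end, with an eye on the two ring bonds that will be cut. There, 2% into the stretch of the path in which the bonds change, the electronic energy at B3LYP-D3(BJ)/def2-SVP in the gas phase stands at 10.9 kcal/mol above the minimum at the reactant end of the path; C9-C3 is 1.52 Å long (bond order 1.00), C8-N6 is 1.45 Å long (1.10).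

How each of the two breaking bonds proceeds can be followed by the place where its change is halfway done. In the calculation, C9-C3 reaches half of its change at 54% of the stretch of the path in which the bonds change, and C8-N6 reaches half of its change at 50% of that stretch.

Next comes the top of the profile. The computed path shows that the transition state comes at 70% of that stretch. As for its character, judged by how far the bond changes have come, the transition state is late.

What do the two bonds look like just beyond the top, on the product side? At that place, 74% into the stretch of the path in which the bonds change, the electronic energy at B3LYP-D3(BJ)/def2-SVP in the gas phase stands at 83.4 kcal/mol above the minimum at the reactant end of the path; C9-C3 is 2.15 Å long (bond order 0.25), C8-N6 is 2.19 Å long (0.24).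

Now the cost of the fragmentation. The path's own profile yields an 83.8 kcal/mol barrier in electronic energy above the minimum at the reactant end of the path at B3LYP-D3(BJ)/def2-SVP in the gas phase. A single-point energy on the same geometries gives an 84.4 kcal/mol barrier in electronic energy above the minimum at the reactant end of the path at ωB97M-V/def2-TZVP//B3LYP-D3(BJ)/def2-SVP in the gas phase.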